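What the forecaster could see was the drawing: the structures, the bonds that change, the level and the medium. What it could not see was any number from the calculation, neither an energy nor a length.

The drawing is this one: `O=[N+]([O-])c1cccc([C:6]#[N+:9][S-:5])c1.CS[CH:1]=[CH2:4]>>CS[C@H:1]1[S:5][N:9]=[C:6](c2cccc([N+](=O)[O-])c2)[CH2:4]1`.

The step drawn here, read from left to right, is a 1,3-dipolar cycloaddition of a nitrile sulfide to an alkene.

Partner A is `O=[N+]([O-])c1cccc([C:6]#[N+:9][S-:5])c1`, which bears S5, C6 and N9, and partner B is `[CH2:4]=[CH:1]SC`, which bears C1 and C4.

In partner A, S5 is bound to N9, N9 is bound to C6, and C6 sits on an aryl ring that carries a nitro group. In partner B, C1 bears a methylthio group and C4 is the methylene end of the double bond. Two bonds form, C6-C4 and S5-C1. The product holds a five-membered ring.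

Which end of the dipole should bond first? The forecaster reasoned that the nitro group drained electron density from the dipole and lowered its empty orbital. It reasoned that the methylthio group raised the filled orbital of the alkene and concentrated its coefficient on C4. The forecaster concluded that the main flow of electrons would run from the alkene into the dipole. C4 would then reach toward C6 first, and S5 would close onto C1 afterwards.

What lengths should that give? The forecaster expected C6-C4 to be considerably shorter than S5-C1 at the transition state. It reasoned that sulfur was a large atom, and it expected the partial bond to S5 to be long in absolute terms.

What barrier and what position on the path should go with this? The forecaster judged the dipole reactive and the match of the partners good, and it reasoned from there to a figure for the barrier above the complex. The forecaster reasoned that the step would release much energy, and it concluded that the transition state should come early.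

Now the calculation. The path has a single stage, and the saddle point on it has a single imaginary frequency of 286i cm-1.

How high is the climb to that saddle point? Energies are given in electronic energy at ωB97M-V/def2-TZVP//B3LYP-D3(BJ)/def2-SVP in the gas phase, unless something else is named, and a barrier is counted from the complex of the two partners. The barrier in electronic energy above the complex of the two partners in the gas phase, always with the saddle point and the minima on both sides as optimised at B3LYP-D3(BJ)/def2-SVP, comes to 11.3 kcal/mol at B3LYP-D3(BJ)/def2-SVP, 10.9 kcal/mol at B3LYP/6-31G(d), 14.4 kcal/mol at M06-2X/6-311+G(d,p), 15.0 kcal/mol at ωB97X-D/def2-TZVP and 14.7 kcal/mol at ωB97M-V/def2-TZVP. The blind forecast of 11.0 kcal/mol for the barrier in electronic energy above the complex of the two partners at ωB97M-V/def2-TZVP//B3LYP-D3(BJ)/def2-SVP in the gas phase lies 3.7 kcal/mol under the calculated value. For the step as a whole, the calculation has a reaction energy in electronic energy between the minima at the two ends of the path at ωB97M-V/def2-TZVP//B3LYP-D3(BJ)/def2-SVP in the gas phase that comes to -46.5 kcal/mol.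

How long are the forming bonds at the saddle point? The optimised structure has C6-C4 at 2.22 Å at the transition state. The forecast of 2.20 Å for C6-C4 is 0.02 Å shorter than the calculated value and counts as a hit. The same bond comes to C6-C4 at 1.52 Å at the product end of the path.

The other forming bond is S5-C1. Its computed distance is S5-C1 at 3.05 Å at the transition state. The forecast of 2.65 Å for S5-C1 is 0.40 Å shorter than the calculated value. In the product, the calculation has S5-C1 at 1.86 Å at the product end of the path.

What does the approach cost each partner? The electronic distortion energy of partner A at B3LYP-D3(BJ)/def2-SVP in the gas phase, 11.8 kcal/mol, is larger than that of partner B, 3.3 kcal/mol. Against these costs stands an electronic interaction energy of -15.1 kcal/mol between the two distorted partners at the transition state at B3LYP-D3(BJ)/def2-SVP in the gas phase.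

How far along the path does the saddle point stand? Bond orders are the measure taken up next. The bond orders are of Wiberg's kind, in the IAO basis and the charges are IAO charges, at B3LYP-D3(BJ)/def2-SVP. The optimised structure has a C6-C4 bond order of 0.29 at the transition state and an S5-C1 bond order of 0.17. Within the two partners, the same structure has a C6-N9 bond order of 2.12 and a C4-C1 bond order of 1.62. C6-C4 has made 29% of its change in bond order, and S5-C1 has made 17% of its change in bond order. Along the path S5-C1 lags behind C6-C4. The motion over the saddle point divides in its own way: C6-C4 makes up 83% of the stretching of the two forming bonds in the imaginary mode, and S5-C1 makes up 17% of the stretching of the two forming bonds in the imaginary mode. The calculation assigns a synchronicity of 0.75 at the transition state. The two forming bonds have made 23% of their change in bond order on average at the transition state, and the blind forecast that the transition state would be early holds: the saddle point is early.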